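`CC[C:6]1=[CH:9][CH2:4][N:3]=[N:7][C@H:8]1c1ccccc1>>CC/[C:6]([CH:9]=[CH2:4])=[CH:8]\c1ccccc1.[N:3]#[N:7]`

`Cl[C:6]1=[CH:9][CH2:4][N:3]=[N:7][C@@H:8]1c1ccccc1>>Cl/[C:6]([CH:9]=[CH2:4])=[CH:8]\c1ccccc1.[N:3]#[N:7]`

The pair shown is made of two reactions of a single class: from left to right as drawn, a retro-Diels-Alder loss of dinitrogen from a 3,6-dihydropyridazine to a diene each time.

The ethyl member and the chloro member start from the same skeleton: a six-membered ring of four carbons and two nitrogens, with a phenyl group on one ring carbon. Reading round the ring on the left-hand side of each reaction gives C6, C9, C4, N3, N7, C8 and back to C6. C9-C6 and N7-N3 are the double bonds, C4 is a methylene, and C8 carries the phenyl group and one hydrogen. The right-hand side of each reaction holds two molecules: dinitrogen, made of N3 and N7, and an open-chain diene running C4, C9, C6, C8. The bonds C4-N3 and C8-N7 break, and with them the ring is gone. C4-C9 rises to a double bond, C6-C8 rises to a double bond, C9-C6 drops to a single bond, and N7-N3 rises to a triple bond. The one group that is changed is the ethyl group of the ethyl member, which is a chlorine atom in the chloro member. On each side it sits on C6, itself an atom whose bonds change. On the left, C6 stands next to C8, which gives up its bond to N7. On the right, C6 is an inner carbon of the diene, joined to C8 and C9.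

Lower means further towards the negative; at 1.0 kcal/mol or less apart, two reaction energies are too close to call; both reaction energies are defined alike: the difference between the separate, relaxed molecules of the two sides, with the left-hand side subtracted; the reaction energies compared come from the single level B3LYP-D3(BJ)/def2-SVP, for the gas phase; the same structures, optimised at B3LYP-D3(BJ)/def2-SVP, are used for both kinds of energy, and the harmonic frequencies come from that level; each free energy is that of ideal gases at 1 atm and 298.15 K; one molecule ends as two in both reactions: translation and rotation are gained at the cost of vibration, a gain of entropy that the free energy counts and the electronic energy does not.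

In electronic energy the ethyl member shows a reaction energy of -32.7 kcal/mol, the chloro member one of -37.0 kcal/mol: the chloro member is lower in reaction energy by 4.3 kcal/mol.

The reaction energies in free energy are -47.0 kcal/mol (the ethyl member) and -51.8 kcal/mol (the chloro member); the two differ by 4.8 kcal/mol, with the chloro member the lower.

The difference, the chloro member's reaction energy less the ethyl member's, is itself a reaction energy: that of a formal exchange, the chloro member's reaction run forwards and the ethyl member's run backwards.

The ethyl member's reaction energy shifts by -14.3 kcal/mol between electronic energy and free energy; the chloro member's shifts by -14.8 kcal/mol; with its sign, the difference is -4.3 kcal/mol before and -4.8 kcal/mol after the change, 0.5 kcal/mol apart.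

In this class, where 315 pairs of 253 reactions are counted, the median sizes are 14.8 kcal/mol for the shift of a reaction energy and 0.4 kcal/mol for the change of a difference; in eight pairs out of ten the change stays at 0.8 kcal/mol or less; a lower member can be named in electronic energy in 240 pairs: in free energy the same member is lower in 216, the other in none, and the call is too close in 24; this pair is part of that count.

In the case of one more pair from this class, estimate the difference in free energy by the one in electronic energy; eight times out of ten the two lie within 0.8 kcal/mol; of the 240 ranked pairs the ranking survives in 216; the 0.4 kcal/mol of a difference compares with 14.8 kcal/mol for a reaction energy on its own: at least double; what is measured is the change of the kind of energy, not the error of the harmonic treatment.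

The rule, applied to this pair, misses by 0.5 kcal/mol, within the 0.8 kcal/mol allowed; and the chloro member keeps the lower reaction energy from electronic energy to free energy.

How often such an estimate holds was counted on some computed cases of the class; for further cases it may hold less often.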